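`C[C:6](=[O:3])/[C:8](N)=[C:5](/C)O.[H][H]`

Two bonds have to be made, C5-Ha and O3-Hb, and one has to be broken, Hb-Ha. The reactants are `C[C:6](=[O:3])/[C:8](N)=[C:5](/C)O` and `[H][H]`, and the single product is `C/[C:6]([OH:3])=[C:8](\N)[CH:5](C)O`. In the reactant, O3 is the carbonyl oxygen on C6, which also carries a methyl group. C6 is bonded to C8, which bears the amino group. C8 is drawn with a double bond to C5, and C5 holds a methyl and a hydroxyl group. The hydrogen molecule therefore adds to the two outer atoms of the four-atom chain O3, C6, C8, C5. In the drawn structures C6-O3 drops to a single bond, C8-C6 rises to a double bond, and C5-C8 drops to a single bond. Counting O3, C6, C8, C5, Ha and Hb gives a ring of six reacting atoms at the saddle point.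

Three questions stand open. How long are the three bonds to hydrogen at the saddle point? How far has each come? Do the two hydrogen atoms carry charges of opposite sign there?

For the geometry, the calculation gives 1.69 Å for C5-Ha and 1.32 Å for O3-Hb and 0.94 Å for Hb-Ha at the transition state. A word on the measures used next: bond orders are Wiberg bond orders in the IAO basis and charges are IAO charges, at B3LYP-D3(BJ)/def2-SVP on the data set's geometries. On the breaking bond and the new bond to oxygen, the calculation finds that Hb-Ha has made 50% of its change in bond order at the transition state, and O3-Hb has made 47% of its change in bond order. By this measure Hb-Ha and O3-Hb are about equally far along at the transition state. For the new bond to carbon, the calculation finds that C5-Ha has made 33% of its change in bond order at the transition state. In absolute terms, the bond order of O3-Hb at the transition state, 0.37, is larger than that of C5-Ha, 0.30. As a whole, the three forming and breaking bonds have made 43% of their change in bond order on average at the transition state, and the transition state is central.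

The chain between O3 and C5 is the next thing to look at. The calculation gives a bond order of 1.39 for C6-O3 at the transition state, a bond order of 1.37 for C8-C6 and a bond order of 1.25 for C5-C8. A collective measure of how evenly the bonds change is a synchronicity of 0.88 at the transition state.

On the charges of the two hydrogen atoms, the calculation gives 0.18 e on Hb at the transition state and -0.13 e on Ha. Their partners in the new bonds carry -0.44 e on O3 and 0.28 e on C5.

How high is the saddle point, and how do the two sides compare? For the energies, barriers are counted from the separate reactants, each as the data set optimised it on its own; unless something else is named they are given in electronic energy, in the gas phase, at B3LYP-D3/TZVP. The energies are the RGD1 data set's own, at B3LYP-D3/TZVP; the set assigned the saddle point to this reaction with a trained classifier and reports no path followed from it at a DFT level; bond orders and charges are ours, at B3LYP-D3(BJ)/def2-SVP on the data set's geometries. For the addition the calculation gives a barrier of 46.9 kcal/mol in electronic energy at B3LYP-D3/TZVP in the gas phase (above the separate reactants, each as the data set optimised it on its own). The comparison of the two sides comes out as a reaction energy of -4.9 kcal/mol in electronic energy at B3LYP-D3/TZVP in the gas phase (between the molecules of the two sides, each as the data set optimised it on its own). For the way back, the loss of the hydrogen molecule from the product, the calculation gives a reverse barrier of 51.8 kcal/mol in electronic energy at B3LYP-D3/TZVP in the gas phase (above the product as the data set optimised it on its own).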